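`C[CH:7](C)[C:3](=O)[CH:6]=[N+:4]=[N-:5]`

C7, bearing two methyl groups and one hydrogen, is bonded to the carbonyl carbon C3, and C3 is bonded to C6, which bears one hydrogen and the diazo group. The reaction as drawn is `C[CH:7](C)[C:3](=O)[CH:6]=[N+:4]=[N-:5]>>C[CH:7](C)[CH:6]=[C:3]=O.[N:4]#[N:5]`. As drawn, from left to right, this step is a Wolff rearrangement. The reactant `C[CH:7](C)[C:3](=O)[CH:6]=[N+:4]=[N-:5]` is a diazo ketone, with a formal positive charge on N4 and a formal negative charge on N5. The products are the ketene `C[CH:7](C)[CH:6]=[C:3]=O` and dinitrogen `[N:4]#[N:5]`. C6-N4 breaks, and N4 and N5 depart as the dinitrogen molecule, drawn with a triple bond between them. C7-C3 breaks and the new bond C7-C6 forms. C3-C6 rises to a double bond. In the ketene, C3 carries double bonds to oxygen and to C6, and C6 bears C7 and one hydrogen. One level serves throughout, B3LYP-D3(BJ)/def2-SVP, and the energies are electronic; no structure was relaxed in a solvent model: each such model acts on the gas-phase geometries as they are; the zero of every barrier is the reactant at its lowest located minimum. For this step a barrier of 41.9 kcal/mol in a conductor-like polarizable continuum model of acetonitrile stands beside one of 42.4 kcal/mol in the SMD (solvation model based on density) continuum model of acetonitrile, and the shift is +0.5 kcal/mol. Across the 110 steps counted in this class, the same change of model shifts the barrier by +0.6 kcal/mol in the median, and by +0.3 kcal/mol to +0.8 kcal/mol in eight of ten; this step belongs to those counted and lies within that span. Where a further step of this class comes in, add 0.6 kcal/mol to the value in the conductor-like model of acetonitrile, and the result estimates that step's barrier in the SMD model of acetonitrile, plus or minus 0.3 kcal/mol, the span's greatest distance from the median; the margin speaks of the shift alone and leaves open whether either model is right. On the present step 41.9 kcal/mol plus 0.6 kcal/mol comes out at 42.5 kcal/mol; computed in the SMD model of acetonitrile, the barrier is 42.4 kcal/mol, a distance of 0.1 kcal/mol, inside the margin; with nothing added the gap would be 0.5 kcal/mol. On the same geometries the more reliable ωB97M-V/def2-TZVP puts this step's gas-phase barrier 8.5 kcal/mol lower than B3LYP-D3(BJ)/def2-SVP does.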